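`CC(=O)/[CH:4]=[N+:5](/C)[O-:3].C1[CH:9]=[CH:8]1>>CC(=O)[C@H:4]1[N:5](C)[O:3][C@@H:8]2C[C@H:9]12`

`C/[N+:5]([O-:3])=[CH:4]/C1CC1.C1[CH:9]=[CH:8]1>>C[N:5]1[O:3][C@@H:8]2C[C@@H:9]2[C@H:4]1C1CC1`

One class holds both reactions shown: taken from left to right as drawn, either one is a 1,3-dipolar cycloaddition of a nitrone to an alkene.

A single group on C4 separates the two reactions: the acetyl member carries an acetyl group there, joined through its carbonyl carbon, and the cyclopropyl member carries a cyclopropyl group, joined through a ring carbon. On the left-hand side of each reaction stand two separate molecules. One is the nitrone, a chain of C4, N5 and O3 with a double bond C4-N5, a methyl group on N5, a formal positive charge on N5 and a formal negative charge on O3. The other is the alkene, a three-membered ring of C9, C8 and a methylene carbon, with a double bond C9-C8. On the right-hand side of each reaction stands one uncharged molecule. Its new bonds are C4-C9 and O3-C8, and they close a five-membered ring of C4, N5, O3, C8 and C9, which shares the bond C9-C8 with the three-membered ring. Both double bonds are gone: C4-N5 drops to a single bond, and C9-C8 drops to a single bond. The changed group stands directly on C4, an atom whose bonds change. On the left-hand side, C4 is the carbon end of the double bond to N5; on the right-hand side, it is a ring atom bonded to N5 and C9.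

Lower means more negative or less positive, and a lower member is named only where the two differ by more than 1.0 kcal/mol; the four numbers rest on the structures optimised in the gas phase; both reaction energies are defined alike: the difference between the separate, relaxed molecules of the two sides, with the left-hand side subtracted; neither the kind of energy nor the level changes: each number is an electronic reaction energy at B3LYP-D3(BJ)/def2-SVP. For the reaction energy in the gas phase the calculation returns -49.4 kcal/mol for the acetyl member and -52.5 kcal/mol for the cyclopropyl member: the cyclopropyl member is lower in reaction energy by 3.1 kcal/mol. The acetyl member has a reaction energy of -47.8 kcal/mol in a conductor-like polarizable continuum model of toluene, the cyclopropyl member one of -50.0 kcal/mol; the two differ by 2.2 kcal/mol, with the cyclopropyl member the lower. The difference, the cyclopropyl member's reaction energy less the acetyl member's, is itself a reaction energy: that of a formal exchange, the cyclopropyl member's reaction run forwards and the acetyl member's run backwards. The acetyl member's reaction energy shifts by +1.6 kcal/mol between the gas phase and the conductor-like model of toluene; the cyclopropyl member's shifts by +2.5 kcal/mol; with its sign, the difference is -3.1 kcal/mol before and -2.2 kcal/mol after the change, 0.9 kcal/mol apart. From 353 reactions of this class 286 pairs were formed and counted: this change of medium shifts a reaction energy by 2.1 kcal/mol and the difference within a pair by 0.4 kcal/mol, median sizes; in eight pairs out of ten the difference changes by at most 0.7 kcal/mol; a lower member can be named in the gas phase in 195 pairs: in the conductor-like model of toluene the same member is lower in 176, the other in none, and the call is too close in 19; this pair was itself counted. Given a further pair from this class, no correction is applied: the difference in the gas phase is taken over in the conductor-like model of toluene, and eight times out of ten that misses by 0.7 kcal/mol or less; the ranking is kept in 176 of 195 ranked pairs; single reaction energies are shifted at least twice as much, 2.1 kcal/mol against 0.4 kcal/mol in the median; agreement between the two settings is counted; the accuracy of the continuum model is a separate matter. For this pair the rule is off by 0.9 kcal/mol, a miss outside the 0.7 kcal/mol that covers eight pairs in ten; and the cyclopropyl member keeps the lower reaction energy from the gas phase to the conductor-like model of toluene.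

How often such an estimate holds was counted on some computed cases of the class; for further cases it may hold less often.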